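Let us begin with what the forecaster could see, and what it could not. It saw the structures, the bonds that change, the level, the medium and the question asked. It saw no number from the calculation: no energy, no length, no bond order. Here is the drawing it worked from, and you start from the same place: `Cl[C:8]([CH:1]=[CH2:6])=[CH2:5].Fc1c(F)c(F)c(C[CH:4]=[O:2])c(F)c1F>>Fc1c(F)c(F)c(C[C@@H:4]2[CH2:5][C:8](Cl)=[CH:1][CH2:6][O:2]2)c(F)c1F`.

As drawn, from left to right, this step is a hetero-Diels-Alder reaction of a diene with a heterodienophile.

Partner A is `[CH2:6]=[CH:1][C:8](=[CH2:5])Cl`, which bears C1, C5, C6 and C8, and partner B is `[O:2]=[CH:4]Cc1c(F)c(F)c(F)c(F)c1F`, which bears O2 and C4.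

Read the drawing with me. In partner A the chain runs C5, C8, C1, C6, with double bonds at each end of it and the chlorine on C8. In partner B, O2 is doubly bonded to C4, the aldehyde carbon, and a methylene link joins C4 to the pentafluorophenyl ring. Which bonds must form? Two: C5-C4 and C6-O2. In the same step C8-C1 rises to a double bond, and C5-C8, C1-C6 and C4-O2 each drop to a single bond. The product carries a six-membered ring of O2, C4, C5, C8, C1 and C6, with the chlorine still on C8.

What would somebody make of this with no calculation at hand? The forecaster reasoned that the step should be concerted but strongly asynchronous, because the two new bonds join atoms of very different character. It expected C4 to be the electrophilic end of the carbonyl. It expected the diene end C5 to be the more nucleophilic terminus. The forecaster concluded that C5-C4 should be well advanced at the transition state and that C6-O2 should trail behind. It guessed a length for each of the two bonds on that reasoning. The forecaster pictured the transition state as central overall. The forecaster judged the barrier by comparison with uncatalysed additions of simple aldehydes to unactivated dienes, and it guessed a figure from that comparison.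

Now open the calculation. How does the path run? The path runs in one stage. The saddle point is the exo one, and its reacting atoms form a ring of six.

Begin with the carbon-carbon bond. The optimised structure has a C5-C4 distance of 2.07 Å at the transition state, and then a C5-C4 distance of 1.53 Å at the product end of the path. The blind forecast of 2.02 Å for C5-C4 at the transition state is 0.05 Å shorter than the calculated value and counts as a hit.

Next comes the carbon-oxygen bond. The saddle point has a C6-O2 distance of 2.04 Å, and then a C6-O2 distance of 1.41 Å at the product end of the path. The blind forecast of 2.60 Å for C6-O2 at the transition state is 0.56 Å longer than the calculated value.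

One matter of terms before we go on: by bond order is meant the Wiberg bond order in the IAO basis, by charge the IAO charge, at B3LYP-D3(BJ)/def2-SVP. At the saddle point you read a C5-C4 bond order of 0.46 at the transition state and a C6-O2 bond order of 0.34. Inside the diene chain the same structure shows a C8-C1 bond order of 1.37, a C5-C8 bond order of 1.40 and a C1-C6 bond order of 1.49. The carbonyl there has a C4-O2 bond order of 1.46.

Turn to the charges, atom by atom, from the reactant end to the saddle point. The carbonyl carbon shows a charge of 0.28 e on C4 at the reactant end of the path and a charge of 0.17 e on C4 at the transition state. Its oxygen shows a charge of -0.37 e on O2 at the reactant end of the path and a charge of -0.44 e on O2 at the transition state. On the diene ends you find a charge of -0.30 e on C5 at the reactant end of the path and a charge of -0.32 e on C5 at the transition state, then a charge of -0.27 e on C6 at the reactant end of the path and a charge of -0.12 e on C6 at the transition state.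

So where on the path does the saddle point stand? C5-C4 has covered 47% of the way to its product bond order, and C6-O2 has covered 35% of the way to its product bond order. The two forming bonds have made 41% of their change in bond order on average, with a synchronicity of 0.85 at the transition state. The step is less asynchronous than the forecaster expected. The blind forecast that the transition state would be central holds: the saddle point is central.

Now for the energies. The setting, unless another is named: electronic energy with zero-point energy, ωB97M-V/def2-TZVP//B3LYP-D3(BJ)/def2-SVP, the gas phase, with a barrier measured from the separated molecules. Where does the step end up? The calculation arrives at a -24.6 kcal/mol reaction energy in electronic energy with zero-point energy between the separate, relaxed molecules of the two sides at ωB97M-V/def2-TZVP//B3LYP-D3(BJ)/def2-SVP in the gas phase.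

Which orbital pair should you look at? Partner A has the HOMO of partner A at -6.7 eV at B3LYP-D3(BJ)/def2-SVP and the LUMO of partner A at -1.3 eV at B3LYP-D3(BJ)/def2-SVP. Partner B has the HOMO of partner B at -7.3 eV at B3LYP-D3(BJ)/def2-SVP and the LUMO of partner B at -1.5 eV at B3LYP-D3(BJ)/def2-SVP. Across the two molecules, the gap from the HOMO of partner A to the LUMO of partner B at B3LYP-D3(BJ)/def2-SVP, 5.2 eV, is smaller than the gap from the HOMO of partner B to the LUMO of partner A at B3LYP-D3(BJ)/def2-SVP, 6.1 eV.

What does it cost to reach the saddle-point shape? The electronic distortion energy of partner A at B3LYP-D3(BJ)/def2-SVP in the gas phase, 26.0 kcal/mol, is larger than that of partner B, 15.7 kcal/mol. Against that cost stands an electronic interaction energy of -22.5 kcal/mol between the two distorted partners at the transition state at B3LYP-D3(BJ)/def2-SVP in the gas phase. The 26.0 kcal/mol of electronic energy to distort partner A, the 15.7 kcal/mol of electronic energy to distort partner B and the electronic interaction energy of -22.5 kcal/mol between them add up to the barrier of 19.2 kcal/mol in electronic energy above the separated molecules at B3LYP-D3(BJ)/def2-SVP in the gas phase.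

What about a surrounding medium? Going from the gas phase to a conductor-like polarizable continuum model of acetonitrile at B3LYP-D3(BJ)/def2-SVP, in electronic energy, raises the barrier, counted from the separated molecules, by 1.6 kcal/mol. For the other solvent, going from the gas phase to a conductor-like polarizable continuum model of toluene at B3LYP-D3(BJ)/def2-SVP, in electronic energy, moves the barrier, counted from the separated molecules, by 0.8 kcal/mol: the two values count as about the same.

That leaves the height of the climb, taken at five levels. Keeping the structures of the saddle point and of the minima on both sides as B3LYP-D3(BJ)/def2-SVP gave them, the barrier in electronic energy with zero-point energy above the separated molecules in the gas phase is 21.1 kcal/mol at B3LYP-D3(BJ)/def2-SVP, 19.5 kcal/mol at PBE0-D3(BJ)/def2-SVP, 25.9 kcal/mol at ωB97X-D/6-311+G(d,p), 24.7 kcal/mol at ωB97X-D/def2-SVP and 26.8 kcal/mol at ωB97M-V/def2-TZVP. The blind forecast of 26.0 kcal/mol for the barrier in electronic energy with zero-point energy above the separated molecules at ωB97M-V/def2-TZVP//B3LYP-D3(BJ)/def2-SVP in the gas phase lies 0.8 kcal/mol under the calculated value and counts as a hit.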